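Start with what is drawn, and trust nothing else yet. In `C[C:3](=[O:10])[C:7](c1cccnc1)=[C:1]=[O:6]`, C3 carries a methyl group and the acyl oxygen O10, C7 carries the pyridine ring, and C1 is the ketene carbon, bonded to O6. C7 stands between C3 and C1, and the chain of four atoms O10, C3, C7, C1 has O10 and C1 at its ends. In `CO[C:9]#[CH:5]`, C9 bears the methoxy group and C5 is the terminal carbon with its hydrogen.

What has to be known about the fork? The two alkyne carbons can meet the two ends of the chain in two ways. On the path called substituted carbon at ketene carbon, O10-C5 and C1-C9 form, giving `CO[c:9]1[cH:5][o:10][c:3](C)[c:7](-c2cccnc2)[c:1]1=[O:6]`. On the path called substituted carbon at acyl oxygen, O10-C9 and C1-C5 form, giving `CO[c:9]1[cH:5][c:1](=[O:6])[c:7](-c2cccnc2)[c:3](C)[o:10]1`. Each drawn product holds a six-membered ring. The ring position of C9 separates the two products: beside C1 on one path, beside O10 on the other.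

What could anyone say about the barriers from these drawings alone? The forecaster reasoned that C1 would be the electrophilic end of the chain and O10 the nucleophilic end. The forecaster argued that the methoxy group would push electron density onto C5 and would stabilise positive character on C9. The forecaster expected that the matched pairing would join C5 to C1 and close O10 onto C9. The forecaster thought that the other path would force a mismatch of polarity. The forecaster expected that the substituted carbon at acyl oxygen path would have the lower barrier. The forecaster guessed a size for the gap as well.

Unless something else is named, an energy here is an electronic energy at ωB97M-V/def2-TZVP on geometries from B3LYP-D3(BJ)/def2-SVP in the gas phase, and a barrier is counted from the separated molecules. The blind forecast that the substituted carbon at acyl oxygen path would have the lower barrier holds: the barrier in electronic energy above the separated molecules at ωB97M-V/def2-TZVP//B3LYP-D3(BJ)/def2-SVP in the gas phase on the substituted carbon at acyl oxygen path, 11.0 kcal/mol, is lower than that on the substituted carbon at ketene carbon path, 25.5 kcal/mol. As for the size of the separation, the blind forecast of 6.0 kcal/mol for the gap by which the substituted carbon at acyl oxygen path would lie below the other, both barriers taken in electronic energy above the separated molecules at ωB97M-V/def2-TZVP//B3LYP-D3(BJ)/def2-SVP in the gas phase, came out 8.5 kcal/mol too small.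

Two energies say nothing yet about the structures behind them, so what do the two transition states contain? Taking them in turn, the calculation finds lengths of 2.20 Å for O10-C5 and 2.01 Å for C1-C9 at the transition state of the substituted carbon at ketene carbon path. How far has each of these bonds come? Bond orders are Wiberg bond orders in the IAO basis, at B3LYP-D3(BJ)/def2-SVP. O10-C5 stands at 19% of its change in bond order at the transition state of the substituted carbon at ketene carbon path, and C1-C9 stands at 35% of its change in bond order. At the transition state of the substituted carbon at ketene carbon path, C1-C9 is further along than O10-C5.

The same questions now go to the rival saddle point. The optimised structure has lengths of 2.63 Å for O10-C9 and 2.13 Å for C1-C5 at the transition state of the substituted carbon at acyl oxygen path. O10-C9 stands at 2% of its change in bond order, and C1-C5 stands at 26% of its change in bond order. At the transition state of the substituted carbon at acyl oxygen path, O10-C9 is less advanced than C1-C5.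

Where does each saddle point stand along its own path? The transition state is early in both paths.

With both structures in hand, what is the distance between the two barriers, stated on its own? The barrier in electronic energy above the separated molecules at ωB97M-V/def2-TZVP//B3LYP-D3(BJ)/def2-SVP in the gas phase of the substituted carbon at acyl oxygen path lies 14.5 kcal/mol below that of the substituted carbon at ketene carbon path, and the substituted carbon at acyl oxygen path is favoured over the substituted carbon at ketene carbon path, of the paths computed.

A sceptic still has two things to ask. What of the far side of each path, the products measured against the starting molecules? The reaction energy in electronic energy between the separate, relaxed molecules of the two sides at ωB97M-V/def2-TZVP//B3LYP-D3(BJ)/def2-SVP in the gas phase on the substituted carbon at acyl oxygen path, -73.0 kcal/mol, is lower than that on the substituted carbon at ketene carbon path, -62.6 kcal/mol. And what does the method used for the geometries give for the same two barriers? The barrier in electronic energy above the separated molecules at B3LYP-D3(BJ)/def2-SVP in the gas phase on the substituted carbon at ketene carbon path, 19.1 kcal/mol, is higher than that on the substituted carbon at acyl oxygen path, 5.6 kcal/mol.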